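What sits on the reacting atoms? The reaction as drawn is `BrC=[C:9]=[O:4].C[C:1](F)=[C:8]=O>>C[C@@:1]1(F)/[C:9](=C\Br)[O:4][C:8]1=O`. One molecule is the ketene `[O:4]=[C:9]=CBr`: C9 is its central carbon, doubly bonded to O4 and, on its other side, to a carbon that carries a bromine and a hydrogen. The other molecule is the ketene `C[C:1](F)=[C:8]=O`: C8 is its central carbon, with an oxygen of its own, and C1 is its end carbon, which carries a methyl group and a fluorine.

Which atoms become joined? The drawn product settles that. C1 is bonded to C9 there, and O4 is bonded to C8, so C1-C9 forms and C8-O4 forms in the same step. The first molecule thus reacts through its carbon-oxygen double bond, and the second through its carbon-carbon double bond.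

What becomes of the double bonds at these atoms? C1-C8 drops to a single bond, and C9-O4 drops to a single bond. The double bond from C9 to the bromine-bearing carbon remains in the product, and so does the double bond from C8 to its own oxygen. No atom is lost: the product holds every atom of both molecules.

What does the product look like? It is drawn with a four-membered ring of three carbons and one oxygen, a cyclic ester. Going round it, C1 is bonded to C9, C9 to O4, O4 to C8, and C8 back to C1. C1 has four different neighbours as drawn: the methyl group, the fluorine, C8 and C9. The bromine-bearing carbon stands outside the ring, attached to C9 by its double bond.

How high is the barrier to this change?

Energies are electronic, at B3LYP-D3(BJ)/def2-SVP; the barrier is counted from the complex of the two partners; each number in a solvent rests on single points at the gas-phase geometries and is set against the gas phase; 0.5 kcal/mol or less counts as about the same. The calculation finds a barrier of 16.4 kcal/mol in the gas phase for this step.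

With the conductor-like model, acetonitrile lowers the barrier by 1.9 kcal/mol; toluene lowers it by 1.0 kcal/mol. With SMD, acetonitrile lowers the barrier by 2.1 kcal/mol; toluene lowers it by 1.0 kcal/mol. Which of the two continuum models is used, the conductor-like one or SMD, moves the barrier by no more than 0.5 kcal/mol for either solvent.

Charges are IAO charges. The labelled atoms are C1, C8, C9 and O4 as drawn: at them C1-C9 and C8-O4 form, and C1-C8 and C9-O4 drop to single bonds. The labelled atoms bear 0.24 e more charge, whatever its sign, at the transition state than at the reactant end of the path. Take 100 steps computed alike whose labelled atoms bear over 0.10 e more charge, signs aside, at the transition state: acetonitrile in the conductor-like model lowers the barrier in 64 of them, leaves it about the same in 20 and raises it in 16; this step is among the 64 with the lower barrier; in SMD acetonitrile lowers this step's barrier.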